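In `COC(OC)[C@:1]12[CH:9]=[CH:2][C@H:7]([CH:4]=[CH:3]1)[CH2:10][CH2:8]2>>COC(OC)[c:1]1[cH:9][cH:2][cH:7][cH:4][cH:3]1.[CH2:10]=[CH2:8]`, a dimethoxymethyl group stands on C1, a bridgehead of the bicyclic reactant, and the opposite bridgehead, C7, bears a hydrogen. Three bridges run between these two atoms. One is C9 and C2, joined by a double bond; one is C3 and C4, also joined by a double bond; the third is the saturated pair C8 and C10, two methylene carbons. Next to C1 stand C9, C3 and C8, and next to C7 stand C2, C4 and C10.

Which bonds have to break? The product side holds two molecules, `COC(OC)[c:1]1[cH:9][cH:2][cH:7][cH:4][cH:3]1` and `[CH2:10]=[CH2:8]`, and C8 and C10 make up the second of them. Two bonds tie that pair to the bridgeheads, C1-C8 and C7-C10, and both break. C10-C8 rises to a double bond, and the pair leaves as ethene.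

What becomes of the remaining six carbons? C1, C9, C2, C7, C4 and C3 already form a six-membered ring in the reactant, and the product draws that same ring as a phenyl ring. C1-C9, C1-C3, C2-C7 and C7-C4, single bonds as drawn in the reactant, gain double-bond character. C9-C2 and C4-C3 start as the two double bonds of the ring and end as bonds of the phenyl ring.

What happens to the groups on the ring? The dimethoxymethyl group stays on C1, and none of its bonds changes. It ends as the one substituent of the phenyl ring. C7 keeps its hydrogen, and C9, C2, C4 and C3 keep theirs.

How high is the barrier for breaking C1-C8 and C7-C10?

Energies are electronic, at B3LYP-D3(BJ)/def2-SVP; the barrier is counted from the minimum at the reactant end of the path; each number in a solvent rests on single points at the gas-phase geometries and is set against the gas phase; 0.5 kcal/mol or less counts as about the same. The calculation finds a barrier of 28.1 kcal/mol in the gas phase.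

With the conductor-like model, acetonitrile lowers the barrier by 0.4 kcal/mol; toluene lowers it by 0.2 kcal/mol: both count as about the same as in the gas phase. With SMD, acetonitrile raises the barrier by 0.1 kcal/mol; toluene raises it by 0.4 kcal/mol: both count as about the same as in the gas phase. For toluene SMD leaves the barrier 0.6 kcal/mol above the conductor-like model's, the larger of the two gaps between the models.

The charges are IAO charges. The labelled atoms are, as drawn, the bridgeheads C1 and C7, the alkene carbons C9, C2, C4 and C3, and the methylene carbons C8 and C10; at them C1-C8 and C7-C10 break, C10-C8 rises to a double bond, C1-C9, C1-C3, C2-C7 and C7-C4 gain double-bond character, and C9-C2 and C4-C3 end as bonds of the phenyl ring. Signs aside, the labelled atoms bear about as much charge at the transition state as at the reactant end of the path. Of every 100 steps computed alike whose labelled atoms bear about as much charge, signs aside, at the transition state, acetonitrile in the conductor-like model lowers the barrier in 51, leaves it about the same in 33 and raises it in 16: this step is one of the 33 with about the same barrier; in SMD acetonitrile leaves this step's barrier about the same.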